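The six-membered ring of `O=[N+]([O-])c1cccc([C@H:4]2[CH:7]=[CH:9][CH2:8][N:2]=[N:1]2)c1` contains two nitrogen atoms, N1 and N2, joined to each other by a double bond. N1 is bonded to C4, which carries a hydrogen and a phenyl ring; that ring bears a nitro group meta to the point of attachment. N2 is bonded to C8, a methylene carbon with no substituent. Between C4 and C8 lie C7 and C9, the two carbons of the ring's carbon-carbon double bond. The step as drawn is `O=[N+]([O-])c1cccc([C@H:4]2[CH:7]=[CH:9][CH2:8][N:2]=[N:1]2)c1>>O=[N+]([O-])c1cccc(/[CH:4]=[CH:7]/[CH:9]=[CH2:8])c1.[N:2]#[N:1]`. The step drawn here, read from left to right, is a retro-Diels-Alder loss of dinitrogen from a 3,6-dihydropyridazine to a diene. Two bonds break, C4-N1 and C8-N2. C4-C7 and C9-C8 each rise to a double bond, C7-C9 drops to a single bond, and N2-N1 becomes the triple bond of dinitrogen. In the product the aryl ring remains on C4, and C8 is the terminal methylene of the diene.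

How high is the barrier to this change, and from which point is it counted? What happens to the number when the same geometries are taken to other levels, or when a solvent continuum surrounds them? Throughout, the level is ωB97M-V/def2-TZVP//B3LYP-D3(BJ)/def2-SVP in the gas phase and the energies are given in electronic energy, unless something else is named; a barrier is counted from the reactant at its lowest located minimum. The calculation arrives at a barrier of 9.6 kcal/mol in electronic energy above the reactant at its lowest located minimum at ωB97M-V/def2-TZVP//B3LYP-D3(BJ)/def2-SVP in the gas phase.

The reactant is one molecule, so the count involves no pair of partners. The path has a minimum at its reactant end, and that minimum serves as a starting point of its own. Referred to it, the same saddle point carries a barrier of 9.9 kcal/mol in electronic energy above the minimum at the reactant end of the path at ωB97M-V/def2-TZVP//B3LYP-D3(BJ)/def2-SVP in the gas phase.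

The next variable is the level of theory, with the structures held fixed. The barrier in electronic energy above the reactant at its lowest located minimum in the gas phase, always with the saddle point and the minima on both sides as optimised at B3LYP-D3(BJ)/def2-SVP, comes to 6.2 kcal/mol at B3LYP-D3(BJ)/def2-SVP, 4.2 kcal/mol at B3LYP/6-31G(d), 8.6 kcal/mol at M06-2X/6-311+G(d,p) and 9.6 kcal/mol at ωB97M-V/def2-TZVP. Each level can also be set against the one that supplied the geometries: going from B3LYP-D3(BJ)/def2-SVP to B3LYP/6-31G(d)//B3LYP-D3(BJ)/def2-SVP, in electronic energy in the gas phase, lowers the barrier, counted from the reactant at its lowest located minimum, by 2.0 kcal/mol, while going from B3LYP-D3(BJ)/def2-SVP to M06-2X/6-311+G(d,p)//B3LYP-D3(BJ)/def2-SVP, in electronic energy in the gas phase, raises the barrier, counted from the reactant at its lowest located minimum, by 2.4 kcal/mol.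

Two solvents remain, each treated with two continuum models. For the first solvent, going from the gas phase to a conductor-like polarizable continuum model of acetonitrile at B3LYP-D3(BJ)/def2-SVP, in electronic energy, moves the barrier, counted from the reactant at its lowest located minimum, by 0.6 kcal/mol, which counts as about the same, and going from the gas phase to the SMD (solvation model based on density) continuum model of acetonitrile at B3LYP-D3(BJ)/def2-SVP, in electronic energy, raises the barrier, counted from the reactant at its lowest located minimum, by 1.1 kcal/mol. For the second, going from the gas phase to a conductor-like polarizable continuum model of toluene at B3LYP-D3(BJ)/def2-SVP, in electronic energy, moves the barrier, counted from the reactant at its lowest located minimum, by 0.4 kcal/mol, which counts as about the same, and going from the gas phase to the SMD (solvation model based on density) continuum model of toluene at B3LYP-D3(BJ)/def2-SVP, in electronic energy, moves the barrier, counted from the reactant at its lowest located minimum, by 0.8 kcal/mol, which counts as about the same.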